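Take the step as it is drawn: `CO/[CH:6]=[CH:3]/[CH:5]=[CH2:2].N#C[C:7]#[CH:9]>>CO[C@@H:6]1[CH:3]=[CH:5][CH2:2][C:7](C#N)=[CH:9]1`. The step drawn here, read from left to right, is a Diels-Alder reaction with an alkyne as the dienophile.

Which bonds have to be made? C2-C7 forms and C6-C9 forms, and these are the only new connections between the two molecules. Which have to be broken? Read the two sides and you find that no two bonded atoms come apart: every other change is a change of bond order. C2-C5 drops to a single bond, C3-C6 drops to a single bond, C5-C3 rises to a double bond, and C7-C9 drops from a triple to a double bond.

Now the molecules. What is `[CH2:2]=[CH:5]/[CH:3]=[CH:6]/OC`? It is the diene, a chain of four carbons, C6, C3, C5 and C2, with double bonds between C6 and C3 and between C5 and C2. C2 is a methylene end. The other end, C6, bears a methoxy group and one hydrogen, and its double bond is drawn E. And `[CH:9]#[C:7]C#N`? It is the alkyne, with C7 and C9 joined by the triple bond. C7 carries the cyano group and C9 carries a hydrogen. See how the ends pair up: the methylene end C2 meets the cyano-bearing C7, and the methoxy-bearing C6 meets C9. At the saddle point the reacting atoms form a ring of six atoms: C2, C5, C3, C6, C9 and C7.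

What is new in `CO[C@@H:6]1[CH:3]=[CH:5][CH2:2][C:7](C#N)=[CH:9]1`? You have a six-membered carbon ring, closed by the C2-C7 and C6-C9 bonds. C6 is now a stereocentre holding the methoxy group, C2 is a ring methylene, and the cyano group stands on C7, which has a double bond to C9. The other ring double bond lies between C3 and C5.

The geometries come from B3LYP-D3(BJ)/def2-SVP; the barriers, electronic energies in the gas phase, count from the separated molecules. +0.6 kcal/mol: by so much this step's barrier moves from M06-2X/def2-TZVP, 18.8 kcal/mol, to ωB97M-V/def2-TZVP, 19.4 kcal/mol. For that change the class's median is +0.1 kcal/mol over 78 steps computed alike; eight of ten lie between -0.5 kcal/mol and +0.7 kcal/mol; this step lies inside that span. A small median move, +0.1 kcal/mol: what counts on a next step of this class computed alike is the allowance, 0.6 kcal/mol around the barrier at M06-2X/def2-TZVP with the median added: it held in eight of ten or more of these steps. For this step too the sum came within the allowance: 18.9 kcal/mol, 0.5 kcal/mol from its barrier at ωB97M-V/def2-TZVP; without the median added the miss is 0.6 kcal/mol; this step is itself among the 78 steps counted.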